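Question: for the addition `CC(C)(C)[CH:5]=[O:9].O=[NH:6]>>CC(C)(C)[CH2:5][O:9][N:6]=O`, follow the changing bonds along the reaction path and state where the transition state lies and how high it is.

Start with the structures as drawn. The aldehyde `CC(C)(C)[CH:5]=[O:9]` carries a tert-butyl group on its carbonyl carbon C5, which also bears one hydrogen and is doubly bonded to O9. The second partner, `[NH:6]=O`, is small: N6 holds the hydrogen H6 and a doubly bonded oxygen that keeps its place throughout. In the product `CC(C)(C)[CH2:5][O:9][N:6]=O`, C5 has become a methylene carbon between the tert-butyl group and O9, and O9 is now linked to N6, whose own double bond to oxygen is still drawn.

From this the bookkeeping is direct. C5-H6 forms. O9-N6 forms. N6-H6 breaks. C5-O9 drops to a single bond. The atoms C5, O9, N6 and H6 are all that take part, and at the transition state the reacting atoms form a ring of four atoms.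

Three things are open. How does the hydrogen pass from N6 to C5: is the old bond given up while the new one is made, or one after the other? Where along the path does the transition state lie? And how high is the barrier?

Two conventions are needed for the walk along the path. On energies, barriers are counted from the complex of the two partners; unless something else is named they are given in electronic energy, in the gas phase, at B3LYP-D3(BJ)/def2-SVP. On bonding, bond orders are Wiberg bond orders in the IAO basis.

Look at the reactant end of the path and ask where H6 stands between N6 and C5, and how close O9 has come to N6. The calculation finds that at 3% of the stretch of the path in which the bonds change the electronic energy at B3LYP-D3(BJ)/def2-SVP in the gas phase is 21.3 kcal/mol above the complex of the two partners, with C5-H6 at 1.86 Å (bond order 0.06), O9-N6 at 2.12 Å (0.14), N6-H6 at 1.10 Å (0.82).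

The next thing to locate is the top of the path. In the computed profile, the transition state comes at 22% of the stretch of the path in which the bonds change. Its height comes out as a barrier of 33.3 kcal/mol in electronic energy above the complex of the two partners at B3LYP-D3(BJ)/def2-SVP in the gas phase. A single-point energy on the same geometries gives a barrier of 38.9 kcal/mol in electronic energy above the complex of the two partners at ωB97M-V/def2-TZVP//B3LYP-D3(BJ)/def2-SVP in the gas phase.

Beyond the top, look at the same three distances again: to which atom does H6 now belong, and what separates O9 from N6? Here at 51% of the stretch of the path in which the bonds change the electronic energy at B3LYP-D3(BJ)/def2-SVP in the gas phase is 22.6 kcal/mol above the complex of the two partners, with C5-H6 at 1.14 Å (bond order 0.83), O9-N6 at 1.86 Å (0.63), N6-H6 at 1.87 Å (0.09).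

There remains the question of the hydrogen transfer itself, that is, of the two bonds that H6 is part of. For this pair the analysis of the bond orders states that along the path N6-H6 and C5-H6 change together.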